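`CC(=O)[CH:6]=[N+:3]=[N-:9].COC[C:5]1=[CH:1]CCC1`

We start at the reactant end of the path, where nothing yet joins C6 to C1 or N9 to C5. The step on the board is `CC(=O)[CH:6]=[N+:3]=[N-:9].COC[C:5]1=[CH:1]CCC1>>COC[C@:5]12CCC[C@H:1]1[C@@H:6](C(C)=O)[N:3]=[N:9]2`. As drawn, from left to right, this step is a 1,3-dipolar cycloaddition of a diazo compound to an alkene.

Let us read the left side slowly. In `CC(=O)[CH:6]=[N+:3]=[N-:9]` the atoms C6, N3 and N9 form a chain of three, with the double bonds C6-N3 and N3-N9; N3 carries the formal positive charge and N9 the formal negative one. C6 also holds a hydrogen and the carbonyl group. In `COC[C:5]1=[CH:1]CCC1` a five-membered carbon ring contains the double bond C1-C5; C5 holds the methoxymethyl group and C1 a hydrogen.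

Now the right side, `COC[C@:5]12CCC[C@H:1]1[C@@H:6](C(C)=O)[N:3]=[N:9]2`. C6-C1 is a new bond and N9-C5 is a new bond, so each end of the chain meets one end of the double bond, and a new ring of five atoms closes through C1, C5, N9, N3 and C6. C1-C5 drops to a single bond, and C6-N3 drops to a single bond. N3-N9 is drawn double on both sides of the arrow. The old carbon ring and the new ring share C1-C5. C1 and C6 each keep their hydrogen, and the carbonyl group and the methoxymethyl group stay as drawn. The product as drawn has no formal charges.

We now follow the path from this end toward the product end. What follows is electronic energy at B3LYP-D3(BJ)/def2-SVP in the gas phase, with each barrier counted from the complex of the two partners, wherever nothing else is named. The charges are IAO charges and the bond orders are of Wiberg's kind, in the IAO basis.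

Where does the transition state lie? The transition state is reached at 39% of the stretch of the path in which the bonds change. We look there at C6-C1 and N9-C5: once 39% of the stretch of the path in which the bonds change lies behind, the electronic energy at B3LYP-D3(BJ)/def2-SVP in the gas phase has come to 21.0 kcal/mol above the complex of the two partners; C6-C1 measures 2.26 Å (bond order 0.34), N9-C5 measures 2.21 Å (0.32).

How high is the climb to the transition state? The calculation gives a 21.0 kcal/mol barrier at B3LYP-D3(BJ)/def2-SVP in the gas phase, in electronic energy, above the complex of the two partners. Beside it stands a 24.0 kcal/mol barrier at ωB97M-V/def2-TZVP//B3LYP-D3(BJ)/def2-SVP in the gas phase, in electronic energy, above the complex of the two partners.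

How far have C6-C1 and N9-C5 come in bond order at that point? At the transition state the two forming bonds stand, on average, at 34% of their change in bond order; under 40% counts as early and over 60% as late, so it is early; the per cent of the stretch measures something else, the place on the way. Along the path the bonds change in one stage.

Then we return to C6-C1 and N9-C5: once 73% of the stretch of the path in which the bonds change lies behind, the electronic energy at B3LYP-D3(BJ)/def2-SVP in the gas phase has come to 6.2 kcal/mol above the complex of the two partners; C6-C1 measures 1.85 Å (bond order 0.79), N9-C5 measures 1.90 Å (0.70). From the point at 73% of that stretch the energy has 26.0 kcal/mol yet to fall to the minimum at the product end of the path. The step has a reaction energy of -19.8 kcal/mol at B3LYP-D3(BJ)/def2-SVP in the gas phase, in electronic energy, between the minima at the two ends of the path. With the geometries unchanged, a better level, ωB97M-V/def2-TZVP, gives this step a reaction energy of -26.9 kcal/mol.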